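Look at what sits where in the reactant, `C[C:1]1=[C:9](c2ccc(F)cc2)[CH2:8][S:4](=O)(=O)[CH2:3]1`. C1 carries a methyl group. C9 carries a fluorophenyl ring. These two carbons are joined by the ring double bond. C3 and C8 are methylene groups, and each of them is bonded to S4, which also carries two oxygens. The reactant is a five-membered ring. Go round it and you pass C1, C9, C8, S4 and C3.

Which bonds change on the way to the diene `[CH2:3]=[C:1](C)[C:9](=[CH2:8])c1ccc(F)cc1` and `O=[S:4]=O`? Two bonds break: C8-S4 and C3-S4. C8-C9 rises to a double bond, C1-C3 rises to a double bond, and C9-C1 drops to a single bond.

The step drawn here, read from left to right, is a cheletropic loss of sulfur dioxide from a 3-sulfolene to a diene.

Now picture a forecaster who has this drawing and no energies. What would it say about the path? The forecaster reasoned that both carbon-sulfur bonds would lengthen in the same event, so the path should pass through a single transition state in one stage.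

And how high would the barrier be? The forecaster assumed that a carbon-sulfur bond of a sulfone would be strong. It expected the reaction to be only weakly driven in electronic energy. It reasoned that the methyl group and the aryl ring would stabilise the growing diene and lower the barrier a little.

Which bond would give way ahead of the other? The forecaster reasoned that loosening C8-S4 would put developing radical character next to C9, and mistakenly supposed that the aryl ring could delocalize it; in fact C9 is the middle carbon of that allyl unit, so the radical spreads to C1 and not into the aryl ring. It thought, also mistakenly, that loosening C3-S4 would be assisted only by the methyl group, whereas radical character at C3 spreads to C9 and into the aryl ring. So, on those mistaken premises, C8-S4 should run ahead and C3-S4 should follow.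

And where would the transition state lie? The forecaster concluded that a reaction close to thermoneutral in electronic energy would have a central transition state.

Now leave the forecast and walk the path. Note the convention for every energy from here on: barriers are counted from the minimum at the reactant end of the path; unless something else is named they are given in electronic energy, in the gas phase, at B3LYP-D3(BJ)/def2-SVP. For the bonds, by bond order is meant the Wiberg bond order in the IAO basis.

How many stages are there to walk? The blind forecast that the path would run in one stage holds: the path has a single stage.

Now look at S4 and its two neighbours, C3 and C8, on the climb. At 25% of the stretch of the path in which the bonds change the electronic energy at B3LYP-D3(BJ)/def2-SVP in the gas phase is 13.9 kcal/mol above the minimum at the reactant end of the path, with C8-S4 at 1.93 Å (bond order 0.66), C3-S4 at 2.12 Å (0.55).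

Where on that stretch does the top of the climb come? The transition state comes at 52% of the stretch of the path in which the bonds change. For the place of the saddle point, the blind forecast that the transition state would be central holds: judged by how far the bond changes have come, the transition state is central.

What does the climb cost? The calculation puts it at a barrier of 20.5 kcal/mol in electronic energy above the minimum at the reactant end of the path at B3LYP-D3(BJ)/def2-SVP in the gas phase. Beside it stands a barrier of 35.2 kcal/mol in electronic energy above the minimum at the reactant end of the path at ωB97M-V/def2-TZVP//B3LYP-D3(BJ)/def2-SVP in the gas phase. On the height of the climb, the blind forecast of 35.0 kcal/mol for the barrier in electronic energy above the minimum at the reactant end of the path at B3LYP-D3(BJ)/def2-SVP in the gas phase was 14.5 kcal/mol too high.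

Do the two carbon-sulfur bonds change together, or one after the other? C8-S4 reaches half of its change at 55% of the stretch of the path in which the bonds change. C3-S4 reaches half of its change at 44% of that stretch. The blind forecast that C8-S4 would change before C3-S4 along the path is one that the numbers lean against: they put C3-S4 ahead, though not by enough on every measure for a firm call.

Past the top, turn back to the two bonds to S4 and see what remains of them. At 77% of the stretch of the path in which the bonds change the electronic energy at B3LYP-D3(BJ)/def2-SVP in the gas phase is 15.7 kcal/mol above the minimum at the reactant end of the path, with C8-S4 at 2.46 Å (bond order 0.19), C3-S4 at 2.69 Å (0.11). The point at 77% of that stretch is not the path's end: its energy stands 14.8 kcal/mol above the minimum at the product end of the path. The step has a 0.9 kcal/mol reaction energy in electronic energy between the minima at the two ends of the path at B3LYP-D3(BJ)/def2-SVP in the gas phase. This step's reaction energy is better taken from ωB97M-V/def2-TZVP, which on the same geometries gives +15.0 kcal/mol.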